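A: Start with the groups as drawn: `C[C:9](=[CH2:6])[O:7][CH2:4][C:2]#[C:5]c1ncco1>>C[C:9]([CH2:6][C:5](c1ncco1)=[C:2]=[CH2:4])=[O:7]`. C5 carries the oxazole ring and is joined by the triple bond to C2. C4 is a methylene between C2 and O7. C9 carries a methyl group, O7 and the methylene end C6.

B: Which bonds have to change?

A: C6-C5 forms and O7-C4 breaks. C9-O7 rises to a double bond, C6-C9 drops to a single bond, C4-C2 rises to a double bond, and C2-C5 drops from a triple to a double bond. At the transition state the reacting atoms form a ring of six atoms.

B: What class of step is that?

A: As drawn, from left to right, this step is a propargyl Claisen-type [3,3]-sigmatropic rearrangement to an allene.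

B: What would one expect for the barrier from the structures?

A: The forecaster reasoned that the methyl on C9 should stabilise the forming carbonyl. It reasoned that the oxazole ring should make C5 a better acceptor for C6, which is probably mistaken, since such a ring makes the far alkyne carbon, C2, the electrophilic one. On the forecaster's reasoning, the barrier should come down modestly.

B: And for the whole step?

A: The forecaster argued that making the carbonyl should be strongly downhill. It thought that turning the alkyne into an allene should give back part of that gain. It expected the ring's conjugation with the allene to add some stabilisation.

B: Now the calculation. How high is the saddle point?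

A: One convention comes ahead of any energy: what follows is electronic energy at ωB97M-V/def2-TZVP on geometries from B3LYP-D3(BJ)/def2-SVP in the gas phase, with each barrier counted from the reactant at its lowest located minimum, wherever nothing else is named. The calculation gives a 29.1 kcal/mol barrier in electronic energy above the reactant at its lowest located minimum at ωB97M-V/def2-TZVP//B3LYP-D3(BJ)/def2-SVP in the gas phase. As to the height, the blind forecast of 28.0 kcal/mol for the barrier in electronic energy above the reactant at its lowest located minimum at ωB97M-V/def2-TZVP//B3LYP-D3(BJ)/def2-SVP in the gas phase was 1.1 kcal/mol too low, which counts as a hit.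

B: What comes next?

A: The next kind of energy gives a 27.9 kcal/mol barrier in electronic energy with zero-point energy above the reactant at its lowest located minimum at ωB97M-V/def2-TZVP//B3LYP-D3(BJ)/def2-SVP in the gas phase.

B: Enthalpy?

A: Here the calculation has a 27.5 kcal/mol barrier in enthalpy above the reactant at its lowest located minimum at ωB97M-V/def2-TZVP//B3LYP-D3(BJ)/def2-SVP in the gas phase.

B: And free energy?

A: The harmonic treatment gives a 29.5 kcal/mol barrier in free energy (harmonic, 1 atm) above the reactant at its lowest located minimum at ωB97M-V/def2-TZVP//B3LYP-D3(BJ)/def2-SVP in the gas phase.

B: What does the treatment of low modes after Grimme do?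

A: It gives each vibration an entropy between that of a harmonic oscillator and that of a free rotor, the softer vibrations lying closer to the rotor, while zero-point energy and enthalpy stay harmonic. Applied to this saddle point, it yields a 28.8 kcal/mol barrier in free energy (low modes after Grimme, 1 atm) above the reactant at its lowest located minimum at ωB97M-V/def2-TZVP//B3LYP-D3(BJ)/def2-SVP in the gas phase.

B: What about the standard state?

A: The harmonic vibrations there give a 29.5 kcal/mol barrier in free energy (harmonic, 1 M) above the reactant at its lowest located minimum at ωB97M-V/def2-TZVP//B3LYP-D3(BJ)/def2-SVP in the gas phase. Grimme's treatment there gives a 28.8 kcal/mol barrier in free energy (low modes after Grimme, 1 M) above the reactant at its lowest located minimum at ωB97M-V/def2-TZVP//B3LYP-D3(BJ)/def2-SVP in the gas phase.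

B: Where else can the count start?

A: The end of the path itself offers a 29.1 kcal/mol barrier in electronic energy above the minimum at the reactant end of the path at ωB97M-V/def2-TZVP//B3LYP-D3(BJ)/def2-SVP in the gas phase.

B: Where does the step lead?

A: The reaction has a reaction energy of -28.3 kcal/mol in electronic energy between the reactant and the product, each at its lowest located minimum at ωB97M-V/def2-TZVP//B3LYP-D3(BJ)/def2-SVP in the gas phase. The path has a reaction energy of -27.4 kcal/mol in electronic energy between the minima at the two ends of the path at ωB97M-V/def2-TZVP//B3LYP-D3(BJ)/def2-SVP in the gas phase. The path also has a reaction energy of -28.2 kcal/mol in electronic energy between the minima at the two ends of the path at B3LYP-D3(BJ)/def2-SVP in the gas phase. The blind forecast of -13.0 kcal/mol for the reaction energy in electronic energy between the reactant and the product, each at its lowest located minimum at ωB97M-V/def2-TZVP//B3LYP-D3(BJ)/def2-SVP in the gas phase was 15.3 kcal/mol too high.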